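The cyclopropyl member: `C[C:6](C)=[N+:5](C1CC1)[BH3-:4]>>C[CH:6](C)[N:5](C1CC1)[BH2:4]`. The 4-methoxyphenyl member: `COc1ccc([N+:5]([BH3-:4])=[C:6](C)C)cc1>>COc1ccc([N:5]([BH2:4])[CH:6](C)C)cc1`. The two reactions drawn here belong to one class: read from left to right, each is a hydride shift from boron to carbon in the Lewis adduct of a borane and an imine.

The reacting core is identical in the cyclopropyl member and the 4-methoxyphenyl member. In each reactant, N5 carries a double bond to C6, and C6 bears two methyl groups. N5 also carries a single bond to B4, which bears three hydrogens, one of them named H4. As drawn, N5 has a formal positive charge and B4 a formal negative charge. In the single step of each reaction, the H4-C6 bond forms and the B4-H4 bond breaks, while the C6-N5 bond drops to a single bond.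

One group differs, and it is the third substituent on N5. The cyclopropyl member has a three-membered carbon ring there, attached through one ring carbon. The 4-methoxyphenyl member has a six-membered benzene ring, attached through one ring carbon, with a methoxy group para to N5. Either group therefore stands next to C6 and B4, the two atoms that exchange H4, and on neither of them. Each product has an isopropyl group on N5, built from C6, its two methyl groups and H4. B4 keeps two hydrogens, and no formal charges remain.

Either member's barrier starts from the reactant at its lowest located minimum; the barriers are told at B3LYP-D3(BJ)/def2-SVP, in the gas phase, all of them; no lower barrier is named where the two lie within 1.0 kcal/mol; each structure is optimised at B3LYP-D3(BJ)/def2-SVP, and the harmonic frequencies are computed on it at the same level; a free energy here means 298.15 K and an ideal gas at 1 atm for every molecule. In electronic energy the barrier is 25.4 kcal/mol for the cyclopropyl member and 26.4 kcal/mol for the 4-methoxyphenyl member: 1.0 kcal/mol apart, and so too close to call. The cyclopropyl member comes to a barrier of 24.9 kcal/mol in free energy, the 4-methoxyphenyl member to one of 26.5 kcal/mol, a gap of 1.6 kcal/mol with the cyclopropyl member as the lower. The change from electronic energy to free energy moves the cyclopropyl member's barrier by -0.5 kcal/mol and the 4-methoxyphenyl member's by +0.1 kcal/mol; with its sign, as the 4-methoxyphenyl member's barrier less the cyclopropyl member's, the gap reads +1.0 kcal/mol and then +1.6 kcal/mol: a move of 0.6 kcal/mol. For the 115 pairs counted in this class, which 80 reactions make up, the same change of the kind of energy moves a barrier by 0.7 kcal/mol in the median and a pair's gap by 0.6 kcal/mol, sizes without sign; eight of ten gaps move by 1.3 kcal/mol or less; of the 75 pairs whose gap is called in electronic energy, the order is kept in free energy by 66, turned round by none and too close to call for 9; this pair is one of those counted. With a further pair of the class in view, what the gap is in electronic energy serves as the estimate in free energy, and 1.3 kcal/mol is what eight of ten keep within; a single barrier moves further, though by less than twice as much: 0.7 kcal/mol in the median against 0.6 kcal/mol; these numbers are on the change of the kind of energy alone, not on how true the harmonic treatment is. This pair's gap moves by 0.6 kcal/mol, within the 1.3 kcal/mol that eight of ten keep; in electronic energy the two are too close to call; in free energy the cyclopropyl member has the lower barrier.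

How often such an estimate holds was counted on some computed cases of the class; for further cases it may hold less often.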